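Look at the board with me, all of you: `FC(F)(F)O[C:2](/[CH:9]=[CH:6]/COC[CH:7]=[CH2:8])=[CH2:4]>>FC(F)(F)O[C:2]1=[CH:9][C@@H:6]2COC[C@H:7]2[CH2:8][CH2:4]1`. What came to mind at the first glance, with only these structures in hand? The forecaster thought of a diene in the four carbons C4, C2, C9 and C6, and it thought of the terminal alkene carbons C7 and C8 as the partner that would add across it. As drawn, from left to right, this step is an intramolecular Diels-Alder reaction.

Now read the drawing for yourselves. The trifluoromethoxy group stands on C2, and C6 is tied to C7 through a methylene, an ether oxygen and a second methylene. C6-C7 forms and closes a five-membered ring with that oxygen in it. C4-C8 forms and closes the six-membered ring of the product. C9-C2 rises to a double bond. C6-C9, C2-C4 and C7-C8 each drop to a single bond.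

How would the two new bonds compare at the saddle point? The forecaster reasoned that the trifluoromethoxy oxygen would donate weakly into the diene and make C4 the more nucleophilic end. The forecaster judged that C8 would be the more accessible end of the alkene. The forecaster concluded that C4-C8 should be the shorter of the two at the transition state. The forecaster argued that C6-C7 should stay longer because it would have to close the five-membered ring against the short tether.

And how high would the climb be? The forecaster reasoned that an alkene with no activating group and a poor donor on the diene would give an essentially unactivated cycloaddition. The forecaster thought the tether would help somewhat. The forecaster expected a trans transition state on so short a tether to cost energy, and it expected the start from the extended reactant minimum to add a further conformational cost.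

How far along the path would the saddle point lie? The forecaster expected a central transition state because neither bond would yet be close to its final length while both would be within bonding range.

Now to the calculation: here the level is ωB97M-V/def2-TZVP//B3LYP-D3(BJ)/def2-SVP in the gas phase, energies are told in electronic energy and a barrier is measured from the reactant at its lowest located minimum, save where something else is named. On the geometries optimised at B3LYP-D3(BJ)/def2-SVP, the saddle point's and those of the minima on both sides, the barrier in electronic energy above the reactant at its lowest located minimum in the gas phase comes to 23.4 kcal/mol at B3LYP-D3(BJ)/def2-SVP, 27.9 kcal/mol at M06-2X/def2-TZVP, 22.2 kcal/mol at PBE0-D3(BJ)/def2-TZVP, 28.4 kcal/mol at ωB97X-D/def2-TZVP and 27.7 kcal/mol at ωB97M-V/def2-TZVP. The blind forecast of 26.0 kcal/mol for the barrier in electronic energy above the reactant at its lowest located minimum at ωB97M-V/def2-TZVP//B3LYP-D3(BJ)/def2-SVP in the gas phase was 1.7 kcal/mol too low, which counts as a hit. The step as a whole comes to a reaction energy of -37.1 kcal/mol at ωB97M-V/def2-TZVP//B3LYP-D3(BJ)/def2-SVP in the gas phase, in electronic energy, between the reactant and the product, each at its lowest located minimum. What does the path look like between its two ends? The path has a single stage.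

What of the new bonds? The optimised saddle point has C6-C7 measuring 2.19 Å at the transition state. The forecast of 2.40 Å for C6-C7 was 0.21 Å too long. Turn to the other new bond, and you find C4-C8 measuring 2.31 Å. The forecast of 2.15 Å for C4-C8 was 0.16 Å too short. C4-C8 at the transition state, 2.31 Å, is longer than C6-C7, 2.19 Å. For comparison, the path ends with C6-C7 measuring 1.53 Å at the product end of the path and C4-C8 measuring 1.54 Å.

One word on the next numbers: bond orders are Wiberg bond orders in the IAO basis and charges are IAO charges, at B3LYP-D3(BJ)/def2-SVP. The saddle point has C6-C7 with a bond order of 0.34 at the transition state and C4-C8 with a bond order of 0.35. In the four-carbon unit you read C2-C4 with a bond order of 1.50, C9-C2 with a bond order of 1.33 and C6-C9 with a bond order of 1.49. The alkene carbons show C7-C8 with a bond order of 1.54. How far along does that put the step? The two forming bonds have made 35% of their change in bond order on average. The blind forecast that the transition state would be central does not hold: this is an early transition state.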